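The bonds that have to be made in `C1COC(/[CH:3]=[S+:7]/[O-:9])O1.C[C:2]#[C:6]Br>>C[C:2]1=[C:6](Br)[C@@H:3](C2OCCO2)[S:7][O:9]1` are C3-C6 and O9-C2. No bond has to be broken outright: every pair of atoms joined in the two reactants stays joined in the product, and what gives way is bond order. C3-S7, drawn as a double bond between a carbon and a positively charged sulfur, drops to a single bond. C6-C2, the triple bond of `CC#CBr`, drops to a double bond. O9-S7 is drawn single on each side of the arrow, so the drawing says nothing of that bond itself; it does show the charges, with a formal negative charge on O9 and a formal positive one on S7 in `[O-]/[S+]=C/C1OCCO1`, and no formal charge anywhere in `CC1=C(Br)[C@@H](C2OCCO2)SO1`.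

Now the neighbours of each reacting atom. C3 has three in the reactant: a hydrogen, a carbon of the dioxolane ring, and S7. C6 joins them in the product, and C3 is there a stereocentre, drawn with one configuration. C6 keeps its bromine and C2 keeps its methyl group. The drawing therefore fixes the orientation: the bromine-bearing carbon ends up on C3, and the methyl-bearing carbon ends up on O9. The new ring of the product has five atoms, and S7 and O9 stand next to each other in it. The dioxolane ring has no bond among those that change and stays attached to C3 throughout. At the saddle point, C3, C6, C2, O9 and S7 form a ring of five atoms. How high does that saddle point stand?

Energies are electronic, at B3LYP-D3(BJ)/def2-SVP; the barrier is counted from the complex of the two partners; each number in a solvent rests on single points at the gas-phase geometries and is set against the gas phase; 0.5 kcal/mol or less counts as about the same. The calculation finds for this step a barrier of 18.1 kcal/mol in the gas phase. For acetonitrile, the conductor-like model raises the barrier by 1.3 kcal/mol; SMD raises it by 0.4 kcal/mol: the second counts as about the same as in the gas phase. For toluene, the conductor-like model raises the barrier by 0.7 kcal/mol; SMD leaves it unchanged to the tenth of a kcal/mol: the second counts as about the same as in the gas phase. In the conductor-like model the barrier comes out 0.6 kcal/mol higher in acetonitrile than in toluene. Charges are IAO charges. The labelled atoms are C3, the carbon bearing the dioxolane ring, S7 and O9 of `[O-:9]/[S+:7]=[CH:3]/C1OCCO1`, and C2 and C6, the two alkyne carbons of `C[C:2]#[C:6]Br`; at them C3-C6 and O9-C2 form, C3-S7 drops to a single bond, C6-C2 drops to a double bond, and O9-S7, drawn single on each side, changes in computed bond order. At the transition state the labelled atoms bear 0.34 e less charge, signs aside, than at the reactant end of the path. Take 100 steps computed alike whose labelled atoms bear over 0.10 e less charge, signs aside, at the transition state: acetonitrile in the conductor-like model lowers the barrier in 31 of them, leaves it about the same in 35 and raises it in 34; this step is among the 34 with the higher barrier; in SMD acetonitrile leaves this step's barrier about the same. With the geometries unchanged, a better level, ωB97M-V/def2-TZVP, gives this step a gas-phase barrier of 25.5 kcal/mol.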